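Question: for the double hydrogen transfer `O[CH:2]=[CH2:3].N/[CH:1]=[CH:5]/O>>O[C:2]#[CH:3].N[CH2:1][CH2:5]O`, what does a reading of the structures alone give for the barrier, for the two distances to H3 and for the position of the transition state, and what does the calculation give?

The forecaster pictured a closed ring in which both hydrogens would be shared between the carbon they leave and the carbon they join. The forecaster reasoned that two carbon-hydrogen bonds would have to be stretched while the new ones were still incomplete. It reasoned that the molecule giving up its hydrogens would also have to bend toward linearity at C2 and C3. To the forecaster the hydroxyl and amino groups would help only a little, and the barrier was expected to be large for these reasons. For the geometry, the forecaster assumed a synchronous ring, so that H3 should lie almost equally distant from C3 and C1. It thought that the energy balance of the step would shift the two distances only slightly, and it guessed the same value for both. The transition state was expected to be central.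

Now the structures as drawn. The reactants are `O[CH:2]=[CH2:3]` and `N/[CH:1]=[CH:5]/O`. In the products, `O[C:2]#[CH:3]` and `N[CH2:1][CH2:5]O`, H2 and H3 sit on the other molecule. C2-H2 breaks and C3-H3 breaks. C5-H2 forms and C1-H3 forms. The two carbon pairs and the two hydrogens make a ring of six atoms at the saddle point.

The geometry comes next. At the saddle point the calculation gives 1.42 Å for C5-H2 and 1.21 Å for C1-H3 and 1.29 Å for C2-H2 and 1.64 Å for C3-H3 at the transition state. C2-H2 at the transition state, 1.29 Å, is longer than C1-H3, 1.21 Å. On the two breaking bonds, C3-H3 at the transition state, 1.64 Å, is longer than C2-H2, 1.29 Å.

How far has each bond changed? A convention is needed here: bond orders are Wiberg bond orders in the IAO basis and charges are IAO charges, at B3LYP-D3(BJ)/def2-SVP on the data set's geometries. For the pair of bonds that hold H3 the calculation finds that C3-H3 has made 73% of its change in bond order at the transition state, and C1-H3 has made 71% of its change in bond order. For the pair that hold H2 it finds that C2-H2 has made 46% of its change in bond order, and C5-H2 has made 44% of its change in bond order. Over all four, on average the four forming and breaking bonds stand at 58% of their change in bond order. The calculation also gives a synchronicity of 0.85 at the transition state. The carbon skeletons show a bond order of 2.24 for C2-C3 at the transition state and a bond order of 1.18 for C5-C1. The charges at the carbon that gives up H3 and at the carbon that receives it are -0.40 e on C3 and -0.15 e on C1.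

The energies remain. For these, the level is B3LYP-D3/TZVP in the gas phase and the energies are given in electronic energy, unless something else is named; a barrier is counted from the separate reactants, each as the data set optimised it on its own. The energies are the RGD1 data set's own, at B3LYP-D3/TZVP; the set assigned the saddle point to this reaction with a trained classifier and reports no path followed from it at a DFT level; bond orders and charges are ours, at B3LYP-D3(BJ)/def2-SVP on the data set's geometries. The calculation gives a barrier of 69.2 kcal/mol in electronic energy at B3LYP-D3/TZVP in the gas phase (above the separate reactants, each as the data set optimised it on its own). Between the two sides it gives a reaction energy of 25.8 kcal/mol in electronic energy at B3LYP-D3/TZVP in the gas phase (between the molecules of the two sides, each as the data set optimised it on its own). For the back reaction it gives a 43.4 kcal/mol reverse barrier in electronic energy at B3LYP-D3/TZVP in the gas phase (above the separate products, each as the data set optimised it on its own).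

The verdicts, guess by guess. On the height: the blind forecast of 50.0 kcal/mol for the barrier in electronic energy at B3LYP-D3/TZVP in the gas phase (above the separate reactants, each as the data set optimised it on its own) came out 19.2 kcal/mol too low. On the forming bond to H3: the blind forecast of 1.40 Å for C1-H3 at the transition state came out 0.19 Å too long. On the breaking bond to H3: the forecast of 1.40 Å for C3-H3 came out 0.24 Å too short. On the position of the saddle point: the blind forecast that the transition state would be central holds: this is a central transition state.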